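In `Clc1ccc(C[C:3]#[CH:8])cc1` the triple bond C3-C8 has a hydrogen on C8 and, on C3, a methylene group tied to a para-chlorophenyl ring. In `Cl[B:1](Cl)[Cl:2]` boron B1 holds three chlorines, one of them labelled Cl2. The reaction as drawn is `Clc1ccc(C[C:3]#[CH:8])cc1.Cl[B:1](Cl)[Cl:2]>>Clc1ccc(C/[C:3](=[CH:8]/[Cl:2])[B:1](Cl)Cl)cc1`. Boron ends up on C3 and Cl2 on C8: C3-B1 forms, C8-Cl2 forms and B1-Cl2 breaks, while C3-C8, drawn triple on the left, is drawn double on the right. The hydrogen stays on C8, and the two other chlorines stay on boron. The step drawn here, read from left to right, is a haloboration of an alkyne, boron and the halogen adding to one side over four centres.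

Several numbers can go by the name of barrier for this one saddle point. Which kind of energy is being quoted, which level of theory, which medium? And how high is the barrier in each case?

The starting point needs naming. The setting, unless another is named: electronic energy, ωB97M-V/def2-TZVP//B3LYP-D3(BJ)/def2-SVP, the gas phase, with a barrier measured from the separated molecules. Here the step faces an 18.7 kcal/mol barrier above the separated molecules, in electronic energy at ωB97M-V/def2-TZVP//B3LYP-D3(BJ)/def2-SVP in the gas phase.

Does zero-point energy shift this number? The step stands at a 19.3 kcal/mol barrier above the separated molecules, in electronic energy with zero-point energy at ωB97M-V/def2-TZVP//B3LYP-D3(BJ)/def2-SVP in the gas phase. Enthalpy comes next, and the step shows an 18.9 kcal/mol barrier above the separated molecules, in enthalpy at ωB97M-V/def2-TZVP//B3LYP-D3(BJ)/def2-SVP in the gas phase.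

What happens on the way to free energy? The same saddle point now carries a 31.7 kcal/mol barrier above the separated molecules, in free energy (harmonic, 1 atm) at ωB97M-V/def2-TZVP//B3LYP-D3(BJ)/def2-SVP in the gas phase. The low modes come next: the step shows a 32.6 kcal/mol barrier above the separated molecules, in free energy (low modes after Grimme, 1 atm) at ωB97M-V/def2-TZVP//B3LYP-D3(BJ)/def2-SVP in the gas phase. And how large is this move at the level that made the geometries? Going from electronic energy to free energy (harmonic, 1 atm) at B3LYP-D3(BJ)/def2-SVP in the gas phase raises the barrier, counted from the separated molecules, by 13.0 kcal/mol.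

What does the choice of standard state do? The standard state is the reference to which a free energy is tied: for dissolved molecules, a fixed concentration of each species in place of a fixed gas pressure. On that reference the step has a 29.8 kcal/mol barrier above the separated molecules, in free energy (harmonic, 1 M) at ωB97M-V/def2-TZVP//B3LYP-D3(BJ)/def2-SVP in the gas phase. The low-mode treatment on that reference gives a 30.7 kcal/mol barrier above the separated molecules, in free energy (low modes after Grimme, 1 M) at ωB97M-V/def2-TZVP//B3LYP-D3(BJ)/def2-SVP in the gas phase.

Now the level of theory, with the structures held as they are. What does each level give? In the calculation, with the saddle point and the minima on both sides kept as optimised at B3LYP-D3(BJ)/def2-SVP, the barrier in electronic energy above the separated molecules in the gas phase comes to 13.5 kcal/mol at B3LYP-D3(BJ)/def2-SVP, 23.6 kcal/mol at B3LYP/6-31G(d), 17.6 kcal/mol at M06-2X/6-31G(d), 18.6 kcal/mol at ωB97X-D/6-311+G(d,p) and 18.7 kcal/mol at ωB97M-V/def2-TZVP.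

How far does each of the others stand from the level of the geometries? First, from B3LYP-D3(BJ)/def2-SVP to B3LYP/6-31G(d)//B3LYP-D3(BJ)/def2-SVP the barrier, counted from the separated molecules, rises by 10.1 kcal/mol; both barriers are in electronic energy in the gas phase. Next, from B3LYP-D3(BJ)/def2-SVP to M06-2X/6-31G(d)//B3LYP-D3(BJ)/def2-SVP the barrier, counted from the separated molecules, rises by 4.1 kcal/mol; both barriers are in electronic energy in the gas phase. Then, from B3LYP-D3(BJ)/def2-SVP to ωB97X-D/6-311+G(d,p)//B3LYP-D3(BJ)/def2-SVP the barrier, counted from the separated molecules, rises by 5.1 kcal/mol; both barriers are in electronic energy in the gas phase.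

A last question on the barrier concerns the surroundings of the molecules. What does a continuum model do to it? To begin, at B3LYP-D3(BJ)/def2-SVP, in electronic energy, a conductor-like polarizable continuum model of toluene in place of the gas phase lowers the barrier, counted from the separated molecules, by 2.1 kcal/mol. Beside that, at B3LYP-D3(BJ)/def2-SVP, in electronic energy, a conductor-like polarizable continuum model of acetonitrile in place of the gas phase lowers the barrier, counted from the separated molecules, by 4.2 kcal/mol. Lastly, at B3LYP-D3(BJ)/def2-SVP, in electronic energy, the SMD (solvation model based on density) continuum model of acetonitrile in place of the gas phase lowers the barrier, counted from the separated molecules, by 3.8 kcal/mol.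

Where does the step lead? The path ends at `[Cl:2]/[CH:8]=[C:3](/Cc1ccc(Cl)cc1)[B:1](Cl)Cl`, with boron on C3 and chlorine on C8. The step has a -11.6 kcal/mol reaction energy between the minima at the two ends of the path, in electronic energy at ωB97M-V/def2-TZVP//B3LYP-D3(BJ)/def2-SVP in the gas phase. It also has a -12.9 kcal/mol reaction energy between the minima at the two ends of the path, in electronic energy at B3LYP-D3(BJ)/def2-SVP in the gas phase.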